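In `COC(=O)c1ccc[c:6]([O:3]/[C:7](C)=[N:8]/C)c1>>COC(=O)c1ccc[c:6]([N:8](C)[C:7](C)=[O:3])c1`, C6-N8 forms. C6-O3 breaks. As drawn, from left to right, this step is a Chapman rearrangement. The reactant is an aryl imidate built on a six-membered benzene ring with two substituents. One is the methyl ester group. The other is attached through the ring carbon C6, which bears O3, and one ring carbon separates C6 from the carbon that carries the ester group, so the two substituents stand meta to each other. O3 links C6 to C7. C7 carries a methyl group and is double-bonded to N8, and N8 carries a methyl group of its own. The atoms C6, O3, C7 and N8 thus form an open chain of three bonds, with C6 at one end and N8 at the other. In the reactant N8 has no bond to the ring. At C6 the two ring neighbours stay, and the third partner changes from O3 to N8. In the same step, O3-C7 rises to a double bond and C7-N8 drops to a single bond. The product is a tertiary amide: N8 now bears the ring, its methyl group and C7, while C7 bears its methyl group and the carbonyl oxygen O3. The ester group stands on the same ring carbon on both sides, and no hydrogen changes its place. Neither side carries a formal charge, and the two molecules are isomers. The geometries come from B3LYP-D3(BJ)/def2-SVP; the barriers, electronic energies in the gas phase, count from the reactant at its lowest located minimum. At B3LYP/def2-SVP this step's barrier is 40.1 kcal/mol, at B3LYP-D3(BJ)/def2-SVP 40.0 kcal/mol: a move by -0.1 kcal/mol. The 117 steps of its class computed alike show -0.3 kcal/mol in the median for that change, eight of ten between -1.6 kcal/mol and +0.2 kcal/mol: this step lies inside that span. The class's median move, -0.3 kcal/mol, is small: what counts on a next step of this class computed alike is the allowance: the barrier at B3LYP/def2-SVP with the median added came within 1.3 kcal/mol of the barrier at B3LYP-D3(BJ)/def2-SVP in eight of ten or more of these steps. For this step the sum is 39.8 kcal/mol and the barrier at B3LYP-D3(BJ)/def2-SVP 40.0 kcal/mol: 0.2 kcal/mol apart, within the allowance; taken as it is, the barrier at B3LYP/def2-SVP misses that at B3LYP-D3(BJ)/def2-SVP by 0.1 kcal/mol; this step is itself among the 117 steps counted.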